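`[CH2:8]=[CH2:1].N#Cc1cccc([C:3](=[O:2])[O:10][OH:7])c1`

What sits on the reacting atoms? C1 and C8 carry only hydrogens in `C=C`, and each is bonded to the other by the double bond. O7 stands at the end of a peroxy chain: it bears H7 and is joined through O10 to C3. That carbon also holds O2 and the ring with the cyano group, which stands meta to it. As drawn, the whole change is `[CH2:8]=[CH2:1].N#Cc1cccc([C:3](=[O:2])[O:10][OH:7])c1>>[CH2:8]1[CH2:1][O:7]1.N#Cc1cccc([C:3]([OH:2])=[O:10])c1`.

As drawn, from left to right, this step is an epoxidation of an alkene by a peracid (the Prilezhaev reaction).

What must change? C8-O7 and C1-O7 form, O7-H7 and O7-O10 break, and H7-O2 forms. O10-C3 rises to a double bond, and C3-O2 drops to a single bond. C8-C1 drops to a single bond as well. The one product, `C1CO1`, is a three-membered ring, and the other, `N#Cc1cccc(C(=O)O)c1`, is a carboxylic acid.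

How high should the climb be? The forecaster reasoned that an alkene with no alkyl groups would be a poor nucleophile. It reasoned that the cyano group should make O7 more electrophilic and should ease the barrier. The forecaster concluded that a poor alkene would here meet a good oxidant.

And how much energy should the step release? The forecaster reasoned that a weak oxygen-oxygen bond and a carbon-carbon pi bond would be traded for two new carbon-oxygen bonds. It expected that trade to be strongly exothermic, since the peroxide bond should be very weak.

Before any height can be quoted, its convention has to be fixed. The setting, unless another is named: electronic energy, ωB97M-V/def2-TZVP//B3LYP-D3(BJ)/def2-SVP, the gas phase, with a barrier measured from the separated molecules.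

The calculation finds a barrier that comes to 23.4 kcal/mol in electronic energy above the separated molecules at ωB97M-V/def2-TZVP//B3LYP-D3(BJ)/def2-SVP in the gas phase. The blind forecast of 15.0 kcal/mol for the barrier in electronic energy above the separated molecules at ωB97M-V/def2-TZVP//B3LYP-D3(BJ)/def2-SVP in the gas phase proved 8.4 kcal/mol too low.

How much of that number belongs to the method? Keeping the structures of the saddle point and of the minima on both sides as B3LYP-D3(BJ)/def2-SVP gave them, the barrier in electronic energy above the separated molecules in the gas phase is 13.5 kcal/mol at B3LYP-D3(BJ)/def2-SVP, 13.8 kcal/mol at B3LYP/6-31G(d), 16.6 kcal/mol at PBE0-D3(BJ)/def2-SVP, 23.2 kcal/mol at ωB97X-D/def2-TZVP and 23.4 kcal/mol at ωB97M-V/def2-TZVP. Each can be set against the level that supplied the geometries. Beside that reference, from B3LYP-D3(BJ)/def2-SVP to B3LYP/6-31G(d)//B3LYP-D3(BJ)/def2-SVP the barrier, counted from the separated molecules, moves by 0.3 kcal/mol: the two values count as about the same; both barriers are in electronic energy in the gas phase. Next, from B3LYP-D3(BJ)/def2-SVP to PBE0-D3(BJ)/def2-SVP//B3LYP-D3(BJ)/def2-SVP the barrier, counted from the separated molecules, rises by 3.1 kcal/mol; both barriers are in electronic energy in the gas phase. Further, from B3LYP-D3(BJ)/def2-SVP to ωB97X-D/def2-TZVP//B3LYP-D3(BJ)/def2-SVP the barrier, counted from the separated molecules, rises by 9.7 kcal/mol; both barriers are in electronic energy in the gas phase.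

What does a surrounding medium do to the climb? Two continuum models were tried for each of two solvents. In the first pair, at B3LYP-D3(BJ)/def2-SVP, in electronic energy, a conductor-like polarizable continuum model of acetonitrile in place of the gas phase lowers the barrier, counted from the separated molecules, by 2.1 kcal/mol, and at B3LYP-D3(BJ)/def2-SVP, in electronic energy, the SMD (solvation model based on density) continuum model of acetonitrile in place of the gas phase lowers the barrier, counted from the separated molecules, by 1.8 kcal/mol. In the second pair, at B3LYP-D3(BJ)/def2-SVP, in electronic energy, a conductor-like polarizable continuum model of toluene in place of the gas phase lowers the barrier, counted from the separated molecules, by 1.1 kcal/mol, while at B3LYP-D3(BJ)/def2-SVP, in electronic energy, the SMD (solvation model based on density) continuum model of toluene in place of the gas phase moves the barrier, counted from the separated molecules, by 1.0 kcal/mol: the two values count as about the same.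

Where does the step lead? The path closes with a -57.8 kcal/mol reaction energy in electronic energy between the minima at the two ends of the path at ωB97M-V/def2-TZVP//B3LYP-D3(BJ)/def2-SVP in the gas phase. The optimisation gives a -59.4 kcal/mol reaction energy in electronic energy between the minima at the two ends of the path at B3LYP-D3(BJ)/def2-SVP in the gas phase. Computed too is a -49.4 kcal/mol reaction energy in electronic energy between the separate, relaxed molecules of the two sides at ωB97M-V/def2-TZVP//B3LYP-D3(BJ)/def2-SVP in the gas phase. The blind forecast of -52.0 kcal/mol for the reaction energy in electronic energy between the separate, relaxed molecules of the two sides at ωB97M-V/def2-TZVP//B3LYP-D3(BJ)/def2-SVP in the gas phase proved 2.6 kcal/mol too low.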